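Student: When these two molecules meet, which bonds change, and how high is the climb?

Tutor: Let us begin with the drawn structures. To fix the names, partner A is `C[Si](C)(C)[CH:3]=[N+:2]=[N-:4]`, which bears N2, C3 and N4, and partner B is `[CH:8]1=[CH:1]C1`, which bears C1 and C8. In partner A, C3 carries a trimethylsilyl group and one hydrogen, and it is joined to N2, which is drawn with a positive formal charge. N4 is the terminal nitrogen and is drawn with a negative formal charge. In partner B, C1 and C8 share the double bond of a three-membered ring, and a methylene group bridges them.

Now compare with the product, `C[Si](C)(C)[C@@H:3]1[N:2]=[N:4][C@@H:8]2C[C@H:1]12`. C3-C1 forms and N4-C8 forms. C3-N2 drops to a single bond, and C1-C8 drops to a single bond as well. The three-membered ring stays intact, so the product holds two rings that share one edge.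

That leaves several questions open. How close have the two partners come at the saddle point? Where between reactant and product does it lie? Which partner hands over electrons? What does the climb cost?

At the saddle point the reacting atoms form a ring of five atoms, and the optimised structure has 2.26 Å for C3-C1 and 2.36 Å for N4-C8 at the transition state. For a yardstick, the finished bonds show a C3-C1 distance of 1.52 Å at the product end of the path and an N4-C8 distance of 1.45 Å.

How far have the new bonds come in electronic terms? A word on definitions: bond orders are Wiberg bond orders in the IAO basis and charges are IAO charges, at B3LYP-D3(BJ)/def2-SVP. By that measure, on average the two forming bonds stand at 27% of their change in bond order at the transition state. As for the place of the saddle point, the transition state is early. On the course of the path, the path runs in one stage.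

On the flow of electrons, the computed charges say that partner A has given up 0.12 e of charge at the transition state.

Now the energies, and their convention: barriers are counted from the complex of the two partners; unless something else is named they are given in electronic energy, in the gas phase, at ωB97M-V/def2-TZVP//B3LYP-D3(BJ)/def2-SVP. The calculation finds a 15.3 kcal/mol barrier in electronic energy above the complex of the two partners at ωB97M-V/def2-TZVP//B3LYP-D3(BJ)/def2-SVP in the gas phase. What does it cost to bend each partner into shape? Counted from the separated molecules, the 15.0 kcal/mol of electronic energy to distort partner A, the 6.8 kcal/mol of electronic energy to distort partner B and the electronic interaction energy of -14.5 kcal/mol between them add up to the barrier of 7.3 kcal/mol in electronic energy above the separated molecules at B3LYP-D3(BJ)/def2-SVP in the gas phase.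

Where does the step end? The path closes with a reaction energy in electronic energy between the minima at the two ends of the path at ωB97M-V/def2-TZVP//B3LYP-D3(BJ)/def2-SVP in the gas phase that comes to -54.3 kcal/mol.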